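In `C[O:6][C:2](C)(C)[CH2:8][NH2:9]>>C[O:6][CH2:8][C:2](C)(C)[NH2:9]`, the bonds to be made are C2-N9 and C8-O6, and the bonds to be broken are C2-O6 and C8-N9. A carbon-nitrogen bond forms, a carbon-oxygen bond forms, a carbon-nitrogen bond breaks and a carbon-oxygen bond breaks: this step and the other members of its class, steps that start from one molecule, taken from two public data sets and computed anew, share this pattern of bonds. Membership goes by the changing bonds and by which of them share an atom, not by what else the molecule bears; the largest member has 10 non-hydrogen atoms.

What does the reactant carry at these atoms? It is an open chain that holds an ether and a primary amine in one molecule. C2 bears O6, C8 and two methyl groups, and it has no hydrogen. O6 links C2 to a methyl group, which makes the ether a methyl ether. C8 is a methylene carbon between C2 and N9, and N9 carries two hydrogens.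

How are the four changing bonds related? Each of them joins one of the neighbouring carbons, C2 or C8, to one of the two heteroatoms, O6 or N9. Each of these four atoms has one bond made and one bond broken.

What shape do the reacting atoms take at the saddle point? There, C2, O6, C8 and N9 form a ring of four atoms.

What is new in the product? The amino nitrogen N9 now stands on C2, next to the two methyl groups and C8. The methoxy oxygen O6 now stands on C8, a methylene carbon between C2 and O6.

Counted from the minimum at the reactant end of the path: electronic energies, gas phase, geometries from B3LYP-D3(BJ)/def2-SVP throughout. 81.5 kcal/mol at B3LYP-D3(BJ)/def2-SVP, 81.2 kcal/mol at ωB97M-V/def2-TZVP: this step's barrier moves by -0.3 kcal/mol between the two. That move has a median of +1.4 kcal/mol in its class (107 steps computed alike) and runs from -1.9 kcal/mol to +6.9 kcal/mol in eight of ten: this step lies inside that span. Here the allowance outweighs the class's median move, +1.4 kcal/mol; for a next step computed alike expect the barrier at ωB97M-V/def2-TZVP within 5.5 kcal/mol of its barrier at B3LYP-D3(BJ)/def2-SVP plus the class's median: eight of ten or more of the counted steps lay inside. On this step itself the barrier at B3LYP-D3(BJ)/def2-SVP lies 0.3 kcal/mol from the one at ωB97M-V/def2-TZVP; the median added brings it to 82.9 kcal/mol, 1.7 kcal/mol away: within the allowance; on this step the median added makes the miss larger, not smaller. This step is itself among the 107 steps counted.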